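A vinyl group and the carbonyl carbon of a hydrazide both sit on one carbon of the reactant in this step: `C=[CH:6][C@H:3](C)[C:9](=O)[NH:7]N>>C[CH:3]=[C:9]=O.C=[CH:6][NH:7]N`. In this step, as in every member of its class, a carbon-nitrogen bond forms, a carbon-carbon bond breaks, a carbon-nitrogen bond breaks and a carbon-carbon single bond becomes a double bond; the members are steps that start from one molecule, all from two public data sets and recomputed here. In the steps of one class the same bonds change and the same ones share an atom; the members have at most 10 non-hydrogen atoms.

What does each reacting atom bear in `C=[CH:6][C@H:3](C)[C:9](=O)[NH:7]N`? C3 is a stereocentre with a hydrogen and a methyl group, and its two remaining bonds run to C6 and C9. C6 is the inner carbon of the vinyl group: it bears a hydrogen and is double-bonded to a terminal methylene. C9 is the carbonyl carbon, bonded to its oxygen and to N7. N7 bears a hydrogen and an amino group.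

Which bonds change? The vinyl carbon C6 changes its partner: N7-C6 forms and C3-C6 breaks. On the carbonyl side, N7-C9 breaks and C3-C9 rises to a double bond.

Which atoms make up the saddle point's ring? There the reacting atoms C3, C6, N7 and C9 form a ring of four atoms.

What is new in the products? One molecule has become two. In methylketene, `C[CH:3]=[C:9]=O`, C3 now bears a double bond to C9, and C9 carries two double bonds, one to each neighbour. In vinylhydrazine, `C=[CH:6][NH:7]N`, the vinyl group stands on N7.

One level throughout, B3LYP-D3(BJ)/def2-SVP, geometries and harmonic frequencies included; 298.15 K, an ideal gas at 1 atm; in this class one molecule passes through the saddle point; each barrier is taken from the minimum at the reactant end of the path. To reach a free energy of activation the electronic barrier is corrected for zero-point energy, for thermal enthalpy and, through minus the temperature times its change, for entropy. This step's barrier goes from 88.0 kcal/mol in electronic energy to 86.4 kcal/mol in free energy: by -1.6 kcal/mol. 387 steps of the class are counted: their median correction is -1.9 kcal/mol, and four of five run from -3.4 kcal/mol to -0.8 kcal/mol; this step's correction lies inside that range. On a further step of the class take 1.9 kcal/mol off the electronic barrier and keep a margin of 1.5 kcal/mol: that held in at least four of five counted steps. On this step the rule predicts 86.1 kcal/mol, the calculation finds 86.4 kcal/mol, 0.3 kcal/mol away, inside the margin.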